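`FC(F)(F)[C:8]1=[CH:5][C@H:9]2CC[C@@H:4]1[C:3]2=[O:7]`

Take the groups around the reacting atoms in this reaction as drawn: a ketone carbon, C3, bonded to the ring carbons C4 and C9, and a trifluoromethyl group on C8, the alkene carbon bonded to C4: `FC(F)(F)[C:8]1=[CH:5][C@H:9]2CC[C@@H:4]1[C:3]2=[O:7]>>[O+:7]#[C-:3].FC(F)(F)[C:8]1=[CH:4]CC[CH:9]=[CH:5]1`. The step drawn here, read from left to right, is a cheletropic loss of carbon monoxide from a cyclic ketone to a diene. What do you have on the left? A bridged bicyclic ketone. C3 and its oxygen, O7, form a one-atom bridge between C4 and C9, and each of those two bridgehead carbons carries one hydrogen. Another bridge between them is the alkene unit of C8 and C5, where C5 carries one hydrogen and is bonded to C9. The remaining bridge is made of two methylene groups. What stands on the right? Two molecules: carbon monoxide, made up of C3 and O7, and the diene. The diene has a single ring of six atoms. Which bonds are gone? C9-C3 breaks and C4-C3 breaks, in the same step. Which bonds are new? You will find none between atoms that were apart on the left. C9-C5 rises to a double bond, C8-C4 rises to a double bond, and C5-C8 drops to a single bond. C3-O7, double on the left, is drawn triple on the right, with a formal positive charge on O7 and a formal negative charge on C3. Electronic energies in the gas phase are used throughout; one set of geometries, optimised at B3LYP-D3(BJ)/def2-SVP, serves both levels; by reaction energy is meant the difference between the separate, relaxed molecules of the two sides. At B3LYP/def2-SVP this step's reaction energy is 5.3 kcal/mol; at B3LYP-D3(BJ)/def2-SVP it is 9.4 kcal/mol: the reaction energy shifts by +4.1 kcal/mol. Within the class, over 454 counted steps, the shift has its median at +3.7 kcal/mol; +2.7 kcal/mol to +4.2 kcal/mol holds eight of ten; among those counted, this step lies inside that span. On a further step of the class, its reaction energy at B3LYP/def2-SVP plus 3.7 kcal/mol stands for the one at B3LYP-D3(BJ)/def2-SVP, allowing 1.0 kcal/mol, that span's farthest reach from its median; the margin is on the shift between the two levels alone, not on how accurate either level is. Applied to this step, the rule turns 5.3 kcal/mol into 9.0 kcal/mol (plus 3.7 kcal/mol); the calculation at B3LYP-D3(BJ)/def2-SVP has 9.4 kcal/mol, 0.4 kcal/mol away, inside the margin.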